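What happens in the step `[BH3-:5][NH3+:8].C/[N:2]=[CH:7]/c1ccco1>>[BH2:5][NH2:8].C[NH:2][CH2:7]c1ccco1`, and how far does its barrier differ between two kinds of calculation? In the imine `C/[N:2]=[CH:7]/c1ccco1`, N2 carries a methyl group and is doubly bonded to C7, and C7 carries one hydrogen and a furan ring. The ring is attached through its carbon next to the ring oxygen. It has five ring atoms, four carbons and one oxygen. In `[BH3-:5][NH3+:8]`, B5 and N8 are directly bonded, B5 carries three hydrogens, among them H5, and N8 carries three hydrogens, among them H8. As drawn, B5 has a negative formal charge and N8 a positive one.

As drawn, from left to right, this step is a transfer of two hydrogens from an amine borane to an imine.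

H8 is the hydrogen on nitrogen that passes to the imine nitrogen: H8-N8 breaks and H8-N2 forms. H5 is the hydrogen on boron that passes to the imine carbon: B5-H5 breaks and H5-C7 forms. N8 and B5 are neighbours, so the two hydrogens leave adjacent atoms. N2 and C7 are neighbours too, so the two hydrogens arrive at adjacent atoms. C7-N2 drops to a single bond. The methyl group and the furan ring keep all their bonds and stand at the reacting atoms on both sides of the arrow. In the secondary amine `C[NH:2][CH2:7]c1ccco1`, N2 now bears the former H8 and C7 now bears the former H5 as its second hydrogen. The other product, `[BH2:5][NH2:8]`, is drawn with two hydrogens on B5 and two on N8, and both atoms are free of formal charge.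

Electronic energies in the gas phase, barriers from the separated molecules; both levels on geometries from B3LYP-D3(BJ)/def2-SVP. At M06-2X/def2-TZVP this step's barrier is 12.4 kcal/mol, at ωB97M-V/def2-TZVP 13.8 kcal/mol: a move by +1.4 kcal/mol. Eight of ten of the 52 steps of its class computed alike show a move between +0.8 kcal/mol and +2.1 kcal/mol, with a median of +1.5 kcal/mol: this step lies inside that span. For a next step of this class computed alike: add the class's median to the barrier at M06-2X/def2-TZVP and allow for 0.7 kcal/mol: in eight of ten or more of these steps the sum lay that near the barrier at ωB97M-V/def2-TZVP. For this step too the sum came within the allowance: 13.9 kcal/mol, 0.1 kcal/mol from its barrier at ωB97M-V/def2-TZVP; taken as it is, the barrier at M06-2X/def2-TZVP misses that at ωB97M-V/def2-TZVP by 1.4 kcal/mol; this step is itself among the 52 steps counted.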